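Notes on one step, as drawn: `N#CC[C:6](CC#N)=[S+:4][O-:2].c1coc(C[C:9]#[CH:8])n1>>N#CC[C:6]1(CC#N)[S:4][O:2][C:9](Cc2ncco2)=[CH:8]1`.

The forecaster thought of the unit C6, S4, O2 as a three-atom dipole and of the alkyne as its two-atom partner. As drawn, from left to right, this step is a 1,3-dipolar cycloaddition of a sulfine (a thiocarbonyl oxide) to an alkyne. Partner A is `N#CC[C:6](CC#N)=[S+:4][O-:2]`, which bears O2, S4 and C6, and partner B is `[CH:8]#[C:9]Cc1ncco1`, which bears C8 and C9.

Reading the drawing before anything else. C6 carries two cyanomethyl groups, each a methylene with a cyano group on it. S4 bears a formal plus and O2 a formal minus. C8 is the terminal alkyne carbon with its hydrogen, and C9 carries the methylene that leads to the oxazole ring. Two bonds form, C6-C8 and O2-C9, and the product is a ring of five atoms. C6-S4 drops to a single bond, C8-C9 drops from a triple to a double bond, and the formal charges are gone from the product. In the product C6 is bonded to S4, C8 and both cyanomethyl groups, while O2 is bonded to S4 and C9. The oxazole ring and the cyano groups are drawn unchanged on both sides.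

The forecaster reasoned that the two cyanomethyl groups on C6 would pull electron density out of the dipole and lower its acceptor orbital. It thought this would help the alkyne engage. It reasoned that the alkyne would offer little push of its own with no conjugating group. The forecaster expected a cost at C6 as well, since a quaternary carbon would form there, and it thought that this cost would raise the barrier. From that balance the forecaster inferred a figure for the barrier. The forecaster expected both forming bonds to stay short of their final lengths at the transition state. The forecaster concluded that the transition state would be central.

Time for the calculation. The level is ωB97M-V/def2-TZVP//B3LYP-D3(BJ)/def2-SVP in the gas phase and the energies are given in electronic energy, unless something else is named; a barrier is counted from the complex of the two partners. Along the path the bonds change in one stage.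

How high is the step? Same structures, five methods: keeping the structures of the saddle point and of the minima on both sides as B3LYP-D3(BJ)/def2-SVP gave them, the barrier in electronic energy above the complex of the two partners in the gas phase is 20.4 kcal/mol at B3LYP-D3(BJ)/def2-SVP, 25.4 kcal/mol at B3LYP-D3(BJ)/def2-TZVP, 19.0 kcal/mol at PBE0-D3(BJ)/def2-SVP, 29.9 kcal/mol at ωB97X-D/def2-TZVP and 27.3 kcal/mol at ωB97M-V/def2-TZVP. The blind forecast of 24.0 kcal/mol for the barrier in electronic energy above the complex of the two partners at ωB97M-V/def2-TZVP//B3LYP-D3(BJ)/def2-SVP in the gas phase came out 3.3 kcal/mol too low. Beyond the barrier, the step has a reaction energy in electronic energy between the minima at the two ends of the path at ωB97M-V/def2-TZVP//B3LYP-D3(BJ)/def2-SVP in the gas phase that comes to -47.7 kcal/mol.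

Orbitals of the two partners next. One pairing sets the HOMO of partner B at -6.9 eV at B3LYP-D3(BJ)/def2-SVP against the LUMO of partner A at -3.1 eV at B3LYP-D3(BJ)/def2-SVP. The other pairing sets the HOMO of partner A at -7.8 eV at B3LYP-D3(BJ)/def2-SVP against the LUMO of partner B at -0.3 eV at B3LYP-D3(BJ)/def2-SVP. The gap from the HOMO of partner A to the LUMO of partner B at B3LYP-D3(BJ)/def2-SVP, 7.5 eV, is larger than the gap from the HOMO of partner B to the LUMO of partner A at B3LYP-D3(BJ)/def2-SVP, 3.7 eV.

By bond order is meant the Wiberg bond order in the IAO basis, by charge the IAO charge, at B3LYP-D3(BJ)/def2-SVP. Now the flow of charge between the partners: partner B has given up 0.10 e of charge at the transition state, and partner A has taken up 0.10 e of charge at the transition state.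

Where do the forming bonds sit at the saddle point? The optimised structure has C6-C8 at 2.15 Å at the transition state. The forecast of 2.25 Å for C6-C8 came out 0.10 Å too long, which counts as a hit. The other new bond appears in that structure as O2-C9 at 2.24 Å. The forecast of 2.35 Å for O2-C9 came out 0.11 Å too long, which counts as a hit. For reference, the closed ring has C6-C8 at 1.51 Å at the product end of the path and O2-C9 at 1.36 Å.

Then the bond orders, which say how far each change has come. The saddle point has C6-C8 with a bond order of 0.38 at the transition state and O2-C9 with a bond order of 0.26. Among the bonds already present in the partners, the same structure has C6-S4 with a bond order of 1.28, C8-C9 with a bond order of 2.47 and S4-O2 with a bond order of 1.17. Put as progress, C6-C8 has made 37% of its change in bond order, and O2-C9 has made 25% of its change in bond order. Over both, the two forming bonds have made 31% of their change in bond order on average, and the path has a synchronicity of 0.79 at the transition state. The blind forecast that the transition state would be central does not hold: this is an early transition state.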